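The forecaster could see the two drawn structures, the list of bonds that change, and the method to be used; no computed number was available to it. The reactant `[H]/N=[C:3](\N)[C@@H:9](N)[C:7](O)=[O:5]` carries an amidine carbon, C3, on the alpha carbon C9, and C9 also bears an amino group and the carboxylic acid carbon C7, whose carbonyl oxygen is O5. In the product `[H]/N=[C:3](\N)[O:5]/[C:7](O)=[CH:9]/N` the amidine carbon stands on O5. As drawn, C9-C3 breaks and C3-O5 forms. Within the acid group, C9-C7 rises to a double bond and C7-O5 drops to a single bond. The reacting atoms C3, C9, C7 and O5 form a ring of four atoms at the transition state.

The forecaster reasoned that a shift of a carbon across three atoms through such a ring should lack good orbital overlap and would therefore be costly. It expected the two nitrogens on the migrating carbon to support positive charge there, so that the amidine unit could travel with cationic character. The forecaster pictured the remaining fragment as spreading negative charge toward the oxygen that would receive the migrating carbon. It thought that these two effects should ease the climb, but it also argued that a medium without solvent would support charge separation poorly. The amino group on the alpha carbon was expected to give no help with negative charge at that carbon. For the geometry, the forecaster reasoned that the small ring should keep both partial bonds stretched and close to each other in length. The breaking carbon-carbon contact was expected to be the longer of the two, since the forecaster thought such bonds intrinsically longer and pictured the migrating carbon roughly midway. With breaking and forming at like stages, the saddle point was guessed to be central.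

Geometry comes before energy. The path starts with C9-C3 at 1.54 Å at the reactant end of the path and ends with C3-O5 at 1.36 Å at the product end of the path. At the optimised saddle point, which has a single imaginary frequency of 644i cm-1, the new contact appears as C3-O5 at 1.84 Å at the transition state. The forecast of 1.95 Å for C3-O5 was 0.11 Å too long, which counts as a hit. The departing bond is found as C9-C3 at 2.19 Å. For this second distance, the forecast of 2.10 Å for C9-C3 was 0.09 Å too short, which counts as a hit. The partial bonds are, however, further apart in length than the forecaster expected.

How far have the bonds come at this point? On the conventions, the charges are IAO charges and the bond orders are of Wiberg's kind, in the IAO basis, at B3LYP-D3(BJ)/def2-SVP. The analysis yields a bond order of 0.41 for C3-O5 at the transition state and a bond order of 0.32 for C9-C3. Within the acid fragment it yields a bond order of 1.18 for C9-C7 and a bond order of 1.38 for C7-O5. In terms of progress, C3-O5 has made 41% of its change in bond order, and C9-C3 has made 66% of its change in bond order. Breaking is thus further ahead of forming than the forecaster's guess of like stages implied. The two forming and breaking bonds have made 54% of their change in bond order on average. As to where the saddle point lies, the blind forecast that the transition state would be central holds: the saddle point is central.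

The remaining question is the height of the climb. For the energies, barriers are counted from the minimum at the reactant end of the path; unless something else is named they are given in electronic energy, in the gas phase, at ωB97M-V/def2-TZVP//B3LYP-D3(BJ)/def2-SVP. Between the two ends the calculation finds a reaction energy in electronic energy between the minima at the two ends of the path at ωB97M-V/def2-TZVP//B3LYP-D3(BJ)/def2-SVP in the gas phase that comes to 34.5 kcal/mol. The shift itself meets a barrier in electronic energy above the minimum at the reactant end of the path at ωB97M-V/def2-TZVP//B3LYP-D3(BJ)/def2-SVP in the gas phase that comes to 91.5 kcal/mol. The blind forecast of 42.0 kcal/mol for the barrier in electronic energy above the minimum at the reactant end of the path at ωB97M-V/def2-TZVP//B3LYP-D3(BJ)/def2-SVP in the gas phase was 49.5 kcal/mol too low.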